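How high is the barrier for this step? We put the drawing on the board. `[Rh+2:1]<-1<-2<-3<-4(<-[cH]5[cH-]1[cH]4[cH]2[cH]53)([O:4]C(C(C)(C)C)=[O:2])<-[n:3]1c(S(CC)(=O)=O)nc(C(F)(F)F)cc1-c1scc[cH:5]1>>[Rh+2:1]<-1<-2<-3<-4<-5(<-[O:4]=C([OH:2])C(C)(C)C)(<-[cH]6[cH]5[cH-]4[cH]3[cH]26)[c:5]2ccsc2-c2[n:3]1c(S(=O)(CC)=O)nc(C(F)(F)F)c2` OrbMol v2 (a neural network potential) supplied energies and geometries. The ligands of Rh1 at the start include cyclopentadienyl and pivalate. A pyrimidine ring also sits on Rh1 through N3, and it carries an ethylsulfonyl group, a trifluoromethyl group and a thiophene ring. On that thiophene ring, C5 holds H5 and stands beside the carbon joined to the pyrimidine. The pivalate sits on Rh1 through O4, with O2 at the other end of the same carboxylate. In the drawing Rh1-C5 and H5-O2 form while C5-H5 breaks. The step is a carbon-hydrogen cleavage at rhodium in which a bound carboxylate takes the hydrogen. In the end drawing, the pivalic acid stays on Rh1 through O4.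

Where does our count begin? The start is the form with one carboxylate arm free, and the cost of getting there from the chelate is not counted. This is one step of the cycle, from a complex treated as formed. Does C5 already reach the metal before the step? At the start C5 touches Rh1, although the drawing gives no bond. What charge do we write beside the complex? The whole is a cation with one charge, computed without a counterion.

We follow the moving atoms first. Rh1-C5 moves from 2.53 Å through 2.22 Å at the saddle point to 2.02 Å. C5-H5 runs from 1.08 Å before the step to 1.26 Å at the saddle point. H5-O2 is 1.41 Å in the transition state and 0.98 Å after the step. The angle C5-H5-O2 is 164° at the saddle point. Then we turn to the atoms that hold the frame around them. Rh1-O4 is 2.02 Å before the step, 2.05 Å at the saddle and 2.13 Å after the step. Rh1-N3 runs from 2.14 Å through 2.18 Å at the transition state to 2.18 Å. The angle N3-Rh1-C5 is 78° in the transition structure and 78° after the step. The angle O4-Rh1-C5 is 98° in the transition state.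

Now we turn to the energies and settle our opening question. OrbMol v2 approximates ωB97M-V/def2-TZVPD; a small network trained at this level on like steps corrected the electronic energies. The electronic energies hold no zero-point energy, and a hydrogen moves in this step. Barriers count from the first minimum, as gas-phase electronic energy. We find a saddle point 7.8 kcal/mol above the start. One initial conformer stands behind the barrier. The step ends 15.8 kcal/mol below its start. We also write down 23.6 kcal/mol for the reverse step.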